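Notes to self on the fragmentation of `NC1CC1C(O)C=O`. What the forecaster could see: the drawn structures, the list of bonds that change, the method and the medium. What it could not see: any energy, any length, any bond order from the calculation.

The labelled reaction is `O[CH:11]([CH:9]=[O:8])[CH:1]1[CH2:4][CH:3]1[NH2:6]>>O/[CH:11]=[CH:9]/[OH:8].[H]/[N:6]=[CH:3]/[CH:1]=[CH2:4]`. Reading the drawing: an amino group sits on C3 of a three-membered ring made of C1, C3 and C4. C1 carries the side chain, where C11 bears a hydroxyl group and the aldehyde carbon C9. In this step O8-H6 forms. H6-N6 breaks, C3-C4 breaks and C11-C1 breaks. The molecule falls into two fragments, `O/C=C/O` and `[H]/N=C/C=C`. The reacting atoms form a ring of eight atoms at the transition state.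

Now the forecaster's line of thought. The forecaster pictured one cyclic shift of electrons in which all these changes happen at once. It reasoned that three sigma bonds breaking while one forms would cost much organisation and distortion. The forecaster thought that the amino group would push electrons and that the aldehyde would take them up. It reasoned that the hydroxyl group on C11 and the opening of the small ring should help. Even so, the forecaster expected a large barrier for an uncatalysed process of this kind, since two carbon-carbon bonds would have to go while the hydrogen shift kept pace. For C3-C4 the forecaster expected a bond that would be clearly stretched at the saddle point yet still present, since the lone pair on nitrogen should already be committing to C3. The hydrogen transfer was expected to be about midway, with H6-N6 stretched accordingly. The forecaster judged bond breaking and bond making to be balanced, and it assumed no strong thermochemical bias either way, so the transition state should sit centrally on the path.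

On to the optimised saddle point, ring bond to begin with. From C3-C4 at 1.50 Å at the reactant end of the path, the calculation finds C3-C4 at 2.24 Å at the transition state. The forecast of 2.10 Å for C3-C4 was 0.14 Å too short, which counts as a hit.

Next the hydrogen. The amine bond starts with H6-N6 at 1.02 Å at the reactant end of the path, and the saddle point has H6-N6 at 1.06 Å at the transition state. As for that distance, the forecast of 1.30 Å for H6-N6 was 0.24 Å too long. The other two lengths there are O8-H6 at 1.69 Å and C11-C1 at 2.15 Å.

How far has each bond come? A convention to note: the charges are IAO charges and the bond orders are of Wiberg's kind, in the IAO basis, at B3LYP-D3(BJ)/def2-SVP. For the carbon skeleton, C3-C4 has covered 76% of the way to its product bond order at the transition state, and C11-C1 has covered 65% of the way to its product bond order. For the hydrogen shift, H6-N6 has covered 21% of the way to its product bond order, and O8-H6 has covered 16% of the way to its product bond order. By these bond orders, breaking runs ahead of making, against the forecaster's guess that the two would be balanced. Over all of them, the four forming and breaking bonds have made 44% of their change in bond order on average. Position on the path: the blind forecast that the transition state would be central holds: the saddle point is central.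

Finally the energy. Convention again: energies are given in electronic energy at ωB97M-V/def2-TZVP//B3LYP-D3(BJ)/def2-SVP in the gas phase, unless something else is named, and a barrier is counted from the minimum at the reactant end of the path. The climb comes out as a 68.7 kcal/mol barrier in electronic energy above the minimum at the reactant end of the path at ωB97M-V/def2-TZVP//B3LYP-D3(BJ)/def2-SVP in the gas phase. The blind forecast of 44.0 kcal/mol for the barrier in electronic energy above the minimum at the reactant end of the path at ωB97M-V/def2-TZVP//B3LYP-D3(BJ)/def2-SVP in the gas phase was 24.7 kcal/mol too low.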